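The 2-pyridyl member: `O=[c:6]1[o:1][n:3][c:7](-[c:4]2ccccn2)[o:2]1>>O=[C:6]=[O:1].c1cc[c:4]([N:3]=[C:7]=[O:2])nc1`. The 4-(methoxycarbonyl)phenyl member: `COC(=O)c1cc[c:4](-[c:7]2[n:3][o:1][c:6](=O)[o:2]2)cc1>>COC(=O)c1cc[c:4]([N:3]=[C:7]=[O:2])cc1.O=[C:6]=[O:1]`. Each of the two reactions drawn here, read from left to right, is a loss of carbon dioxide from a dioxazolone to an isocyanate (the Lossen type).

The 2-pyridyl member and the 4-(methoxycarbonyl)phenyl member share the same five-membered ring, which runs through C6, O1, N3, C7 and O2, with O2 joined back to C6. Outside this ring, C6 carries a carbonyl oxygen, and C7 carries the group that differs between the two. Within it, N3 is doubly bonded to C7. The bond changes are the same in both members. C4-C7 breaks, N3-O1 breaks and C6-O2 breaks, while C4-N3 forms. C7-O2 rises to a double bond, and O1-C6 rises to a double bond. The group that is changed stands directly on C7, an atom that loses a bond, and its attachment atom C4 is itself a reacting atom. In the 2-pyridyl member this group is a pyridine ring whose ring nitrogen is bonded to C4, next to the reacting carbon. In the 4-(methoxycarbonyl)phenyl member it is a benzene ring, and its methyl ester stands further off, on the ring carbon opposite C4. One product in each reaction is carbon dioxide, built from C6, O1 and the carbonyl oxygen. The other is an isocyanate in which N3 bears C4 and C7, and C7 bears O2: the 2-pyridyl member gives a pyridine isocyanate, and the 4-(methoxycarbonyl)phenyl member gives a benzene isocyanate that retains its ester.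

At 1.0 kcal/mol or less a gap counts as too close to call; the kind of energy and the level stay the same throughout: electronic energy, at B3LYP-D3(BJ)/def2-SVP; for either member a barrier is the height above the reactant at its lowest located minimum; the geometries come from the gas phase for both media. The 2-pyridyl member's barrier stands at 41.5 kcal/mol and the 4-(methoxycarbonyl)phenyl member's at 42.6 kcal/mol in the gas phase; between the two lies a gap of 1.1 kcal/mol, the 2-pyridyl member being the lower. In a conductor-like polarizable continuum model of toluene the calculation gives 41.3 kcal/mol for the 2-pyridyl member and 42.4 kcal/mol for the 4-(methoxycarbonyl)phenyl member; the gap is 1.1 kcal/mol, and the lower barrier is the 2-pyridyl member's. The change from the gas phase to the conductor-like model of toluene moves the 2-pyridyl member's barrier by -0.2 kcal/mol and the 4-(methoxycarbonyl)phenyl member's by -0.2 kcal/mol; the gap, the 4-(methoxycarbonyl)phenyl member's barrier less the 2-pyridyl member's, stays at +1.1 kcal/mol: unchanged to the tenth. With 269 pairs of 190 reactions of this class counted, the sizes of the moves have these medians: 0.4 kcal/mol for a barrier, 0.2 kcal/mol for a gap; for eight of ten gaps the move is 0.5 kcal/mol or less; where the gap is called in the gas phase, in 63 pairs, the order holds in the conductor-like model of toluene in 54, turns in none and is too close to call in 9; this pair is one of those counted. Turning to a further pair of the class, take the gap in the gas phase as the estimate of the gap in the conductor-like model of toluene, usually to within 0.5 kcal/mol; against a gap's 0.2 kcal/mol, a barrier's own median move is 0.4 kcal/mol: twice as much or more; the 0.5 kcal/mol comes from the spread of the gaps' moves and says nothing of the error of the continuum model. For this pair the gap's move is 0.0 kcal/mol: within the 0.5 kcal/mol that covers eight cases of ten; the order of the two holds, with the 2-pyridyl member the lower in the gas phase as in the conductor-like model of toluene.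

How often such an estimate holds was counted on some computed cases of the class; for further cases it may hold less often.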